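`C[C:4](=O)[O:6]/[CH:1]=[C:5](/Oc1ccccc1)[C:8](C)=[O:7]>>C[C:4](=O)[O:7]/[C:8](C)=[C:5](/Oc1ccccc1)[CH:1]=[O:6]`

`C[Si](C)(C)O/[C:5](=[CH:1]/[O:6][C:4](C)=O)[C:8](C)=[O:7]>>C[Si](C)(C)O/[C:5]([CH:1]=[O:6])=[C:8](\C)[O:7][C:4](C)=O`

Read from left to right, both reactions drawn here are of one class: each is a 1,5-shift of an acyl group between the two oxygens of an enol ester of a 1,3-dicarbonyl compound.

The single change between the two structures lies on C5: the phenoxy member carries there an oxygen bonded to a phenyl ring, the trimethylsiloxy member an oxygen bonded to a silicon atom with three methyl groups. Every other atom of the two drawings is identical. Each reactant holds an acetyl group whose carbonyl carbon, C4, is bonded to O6. O6 stands on C1, a carbon that bears one hydrogen and is joined by a double bond to C5. C5 also bears C8, a ketone carbon with a methyl group and a double bond to O7.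

In both members O7-C4 forms and O6-C4 breaks in the same step, and the acetyl group passes from one oxygen to the other. The drawn bonds of the chain from O6 through C1, C5 and C8 to O7 change as well: C1-O6 rises to a double bond, C5-C1 drops to a single bond, C8-C5 rises to a double bond and O7-C8 drops to a single bond. The changed group stands on the middle carbon of that chain, two bonds from O6 and two bonds from O7. Each product is again an enol ester: the acetyl group stands on O7, C8 keeps its methyl group, and C5 bears the changed group and an aldehyde made up of C1 and O6.

The geometries come from the gas phase for both media; two barriers that lie 1.0 kcal/mol or less apart count as too close to call; either member's barrier starts from the reactant at its lowest located minimum; the barriers are given in electronic energy, all of them at B3LYP-D3(BJ)/def2-SVP.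

In the gas phase one finds a barrier of 14.6 kcal/mol for the phenoxy member and of 18.6 kcal/mol for the trimethylsiloxy member; the phenoxy member's is the lower by 4.0 kcal/mol.

The barriers in a conductor-like polarizable continuum model of toluene are 14.6 kcal/mol for the phenoxy member and 18.4 kcal/mol for the trimethylsiloxy member, a gap of 3.8 kcal/mol with the phenoxy member as the lower.

Between the gas phase and the conductor-like model of toluene the two barriers move by 0.0 kcal/mol (the phenoxy member) and -0.2 kcal/mol (the trimethylsiloxy member); taken as the trimethylsiloxy member's barrier less the phenoxy member's, the gap is +4.0 kcal/mol in the gas phase and +3.8 kcal/mol in the conductor-like model of toluene, a move of 0.2 kcal/mol.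

Taking the counted pairs of the class together, 311 pairs of 235 reactions, the median size of a barrier's move is 0.3 kcal/mol, that of a gap's move 0.2 kcal/mol; 0.5 kcal/mol or less is the move of eight gaps in ten; counted over the 175 pairs whose gap is called in the gas phase: the same order in the conductor-like model of toluene in 158, the other order in none, too close to call in 17; this pair is among those counted.

When a further pair of the class is taken up, carry the gap over from the gas phase to the conductor-like model of toluene unchanged and allow 0.5 kcal/mol, which covers eight cases of ten; a barrier by itself moves by 0.3 kcal/mol in the median, more than a gap (0.2 kcal/mol) but less than twice as far; what is counted is what the change of medium does to a pair's gap, not the error of the continuum model.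

This pair's gap moves by 0.2 kcal/mol, within the allowance of 0.5 kcal/mol; the order of the two holds, with the phenoxy member the lower in the gas phase as in the conductor-like model of toluene.

How often such an estimate holds was counted on some computed cases of the class; for further cases it may hold less often.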